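Which groups sit on the reacting atoms of `O=C(C(F)(F)F)/[CH:3]=[CH:9]/[CH2:2][N:8]=[N+:6]=[N-:4]>>O=C(C(F)(F)F)[C@@H:3]([N:4]=[N+:6]=[N-:8])[CH:9]=[CH2:2]`? The step drawn here, read from left to right, is a [3,3]-sigmatropic shift of an allylic azide (Winstein rearrangement).

What is the molecule on the left? It is a ketone with a trifluoromethyl group on one side of its carbonyl carbon and a three-carbon chain on the other. C3 is the chain atom joined to that carbonyl carbon, and it carries one hydrogen. C9, also with one hydrogen, is its partner in a double bond drawn trans. C2 is a methylene carbon at the other end of the chain, and it bears the azide group through N8. N6 is the central azide nitrogen, with the formal positive charge, and N4 is the terminal one, with the formal negative charge.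

What is the molecule on the right? It is an isomer of the first, and again a trifluoromethyl ketone. C3 carries the carbonyl carbon, one hydrogen, the azide group and C9, and it is drawn as a stereocentre. C9 and C2 make up a vinyl group, with C2 as its methylene end.

Which bonds differ between the two sides? N4-C3 is the new bond, and N8-C2 breaks. C9-C3 drops to a single bond, and C2-C9 rises to a double bond. On the product side N4 is the azide nitrogen joined to carbon, and N8 is the terminal one, with the formal negative charge.

All energies are electronic energies in the gas phase; both levels are run on one set of geometries, from B3LYP-D3(BJ)/def2-SVP; reaction energies are differences between the reactant and the product, each at its lowest located minimum. For this step the calculation gives a reaction energy of 7.1 kcal/mol at B3LYP-D3(BJ)/def2-SVP and of 6.1 kcal/mol at ωB97M-V/def2-TZVP, a shift of -1.0 kcal/mol. In this class, with 108 steps counted, the shift has its median at -1.6 kcal/mol; -2.5 kcal/mol to -0.5 kcal/mol holds eight of ten; this step, one of those counted, lies inside that span. For a further step in this class, take 1.6 kcal/mol off its reaction energy at B3LYP-D3(BJ)/def2-SVP to estimate the one at ωB97M-V/def2-TZVP, with a margin of 1.1 kcal/mol, that span's farthest reach from its median; what the margin covers is the shift's spread among the counted steps, not the error of either level. For this step the rule yields 7.1 kcal/mol less 1.6 kcal/mol, that is 5.5 kcal/mol; the calculation at ωB97M-V/def2-TZVP has 6.1 kcal/mol; the difference, 0.6 kcal/mol, is inside the margin.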